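Two reactions as drawn: `C[C@@H:7]1[CH2:9][C:1](CC#N)=[N:6]1>>C/[CH:7]=[N:6]/[C:1](CC#N)=[CH2:9]` and `C[Si](C)(C)[C:1]1=[N:6][C@@H:7](C)[CH2:9]1>>C[Si](C)(C)[C:1](=[CH2:9])/[N:6]=[CH:7]/C`.

Taken from left to right as drawn, the one reaction is a four-electron ring opening of a 1-azetine and so is the other.

One group separates the two: the cyanomethyl member carries a cyanomethyl group at the place where the trimethylsilyl member carries a trimethylsilyl group. The left-hand side of each reaction is a four-membered ring with one nitrogen in it. Its atoms run C1, N6, C7, C9 around the ring. The right-hand side of each is an open chain, running C9, C1, N6, C7, with C9 now a terminal methylene carbon. C9-C7 breaks, which opens the ring. C9-C1 rises to a double bond, N6-C7 rises to a double bond, and C1-N6 drops to a single bond. On both sides the changed group sits directly on C1, an atom whose bonds change. The cyanomethyl group is attached there through its methylene carbon, which bears the cyano group, and the trimethylsilyl group is attached there through its silicon.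

Either member's reaction energy is a difference between the reactant and the product, each at its lowest located minimum: right-hand side less left-hand side; structures are not part of the comparison: reactants and products are those optimised at B3LYP-D3(BJ)/def2-SVP for both levels; what is compared throughout is the electronic reaction energy in the gas phase; lower means more negative or less positive, and a lower member is named only where the two differ by more than 1.0 kcal/mol.

For the reaction energy at B3LYP-D3(BJ)/def2-SVP the calculation returns -7.5 kcal/mol for the cyanomethyl member and -10.1 kcal/mol for the trimethylsilyl member: the trimethylsilyl member is lower in reaction energy by 2.6 kcal/mol.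

The reaction energies at ωB97M-V/def2-TZVP are -3.7 kcal/mol (the cyanomethyl member) and -5.8 kcal/mol (the trimethylsilyl member); the trimethylsilyl member's reaction energy is the lower of the two, by 2.1 kcal/mol.

Run the trimethylsilyl member's reaction forwards and the cyanomethyl member's backwards, on paper: the energy of that exchange is the trimethylsilyl member's reaction energy less the cyanomethyl member's.

From B3LYP-D3(BJ)/def2-SVP to ωB97M-V/def2-TZVP, +3.8 kcal/mol is the shift of the cyanomethyl member's reaction energy and +4.3 kcal/mol that of the trimethylsilyl member's: the difference goes from -2.6 kcal/mol to -2.1 kcal/mol, a change of 0.5 kcal/mol.

From 336 reactions of this class 399 pairs were formed and counted: this change of level shifts a reaction energy by 5.2 kcal/mol and the difference within a pair by 0.8 kcal/mol, median sizes; in eight pairs out of ten the difference changes by at most 1.6 kcal/mol; for the 308 pairs that can be ranked at B3LYP-D3(BJ)/def2-SVP, the ranking at ωB97M-V/def2-TZVP is the same in 261, reversed in none and too close to call in 47; this pair is part of that count.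

Given a further pair from this class, take the difference as it stands at B3LYP-D3(BJ)/def2-SVP and use that value at ωB97M-V/def2-TZVP: eight pairs out of ten stay within 1.6 kcal/mol; of the 308 ranked pairs the ranking survives in 261; for a single reaction energy the median shift is 5.2 kcal/mol, two times the difference's 0.8 kcal/mol or more; agreement between the two settings is counted; the accuracy of either level is a separate matter.

Carried over unchanged, this pair's difference would be off by 0.5 kcal/mol, within the 1.6 kcal/mol allowed; the trimethylsilyl member stays the lower member, at B3LYP-D3(BJ)/def2-SVP and at ωB97M-V/def2-TZVP.

How often such an estimate holds was counted on some computed cases of the class; for further cases it may hold less often.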